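I read the drawn structures before anything else. One reactant is `[CH2:4]=[CH2:6]`, two methylene carbons, C4 and C6, joined by a double bond and carrying nothing but hydrogen. The other is `[CH3:9][NH:8]C(C)(C)N`. Its nitrogen N8 carries H8 and a methyl group, C9, and H9 is one of the hydrogens on that methyl carbon. On its other side N8 is bonded to a quaternary carbon that holds two methyl groups and an amino group. That carbon and its groups stand unchanged in the product.

Now I compare with the products, `[CH3:6][CH3:4]` and `[CH2:9]=[N:8]C(C)(C)N`. Both hydrogens have changed owner. N8-H8 breaks and C9-H9 breaks. C6-H8 forms and C4-H9 forms. C6-C4 drops to a single bond. C9-N8 rises to a double bond. I count the reacting atoms around: H8, N8, C9, H9, C4, C6. That makes a ring of six atoms at the transition state.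

What do I want to know? How long are the four bonds to hydrogen at the saddle point? How far has each of them changed there? Does the saddle point look like the reactants or like the products? How high is the barrier?

The energies are electronic energies at B3LYP-D3/TZVP in the gas phase, each side as the set optimised it, each molecule on its own: the energies and the saddle point come from the RGD1 data set, which assigned the saddle point to this reaction with a trained classifier and reports no path followed from it at a DFT level. Ours are the bond orders (Wiberg, IAO basis) and the IAO charges, at B3LYP-D3(BJ)/def2-SVP on the set's geometries.

I take the lengths as a set, and the optimised saddle point has 1.33 Å for C4-H9 and 1.44 Å for C6-H8 and 1.42 Å for C9-H9 and 1.23 Å for N8-H8 at the transition state. Next I ask about the two hydrogens one by one. For H9, held between two carbons: C9-H9 stands at 55% of its change in bond order, and C4-H9 stands at 54% of its change in bond order. For H8, held between nitrogen and carbon: N8-H8 stands at 42% of its change in bond order, and C6-H8 stands at 40% of its change in bond order. The two heavy-atom bonds of the ring show a bond order of 1.37 for C9-N8 and a bond order of 1.34 for C6-C4. I then pool the shares: the four forming and breaking bonds have made 48% of their change in bond order on average. On the position of the saddle point, the transition state is central.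

Now the energies. The calculation finds a barrier of 38.6 kcal/mol above the separate reactants. Setting the two sides against each other yields a reaction energy that comes to -9.7 kcal/mol. For the way back, ethane handing its two hydrogens to the imine, the computed figure is a reverse barrier of 48.3 kcal/mol above the separate products.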